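In `c1csc([C:8]#[N+:4][O-:9])c1.FC(F)(F)[CH:7]=[CH2:5]>>FC(F)(F)[C@H:7]1[O:9][N:4]=[C:8](c2cccs2)[CH2:5]1` two bonds have to be made, C8-C5 and O9-C7. C8 is the carbon of the nitrile oxide, the atom that bears the thiophene ring, and it forms a new bond to C5, the methylene end of the alkene. O9, the oxygen of the nitrile oxide, forms a new bond to C7, the alkene carbon that bears the trifluoromethyl group. C5-C7 drops to a single bond. C8-N4, drawn triple in the nitrile oxide, is drawn double in the product. O9-N4 is drawn single on both sides. The nitrile oxide carries a positive formal charge on N4 and a negative one on O9, and the product carries neither. In the product O9, N4, C8, C5 and C7 are linked in a ring of five atoms.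

As drawn, from left to right, this step is a 1,3-dipolar cycloaddition of a nitrile oxide to an alkene.

How high is the climb, where does its top lie, and where do the atoms stand on the way? Unless something else is named, barriers are counted from the complex of the two partners and given in electronic energy, in the gas phase, at B3LYP-D3(BJ)/def2-SVP. Also, the bond orders are of Wiberg's kind, in the IAO basis.

Take the two pairs of atoms that have to be joined, C8 with C5 and O9 with C7. How far apart do they stand near the start of the stretch in which the bonds change? At 2% of the stretch of the path in which the bonds change, the electronic energy at B3LYP-D3(BJ)/def2-SVP in the gas phase is 9.1 kcal/mol above the complex of the two partners, with C8-C5 at 2.59 Å (bond order 0.06), O9-C7 at 2.62 Å (0.05).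

The top of the climb is the next matter, and the same four atoms remain the ones to watch. Where does the transition state lie? The transition state is reached at 35% of the stretch of the path in which the bonds change. What separates C8 from C5 and O9 from C7 at that place? At 35% of the stretch of the path in which the bonds change, the electronic energy at B3LYP-D3(BJ)/def2-SVP in the gas phase is 14.7 kcal/mol above the complex of the two partners, with C8-C5 at 2.19 Å (bond order 0.30), O9-C7 at 2.33 Å (0.21).

How high is that top? The calculation finds a 14.7 kcal/mol barrier at B3LYP-D3(BJ)/def2-SVP in the gas phase, in electronic energy, above the complex of the two partners. Beside it stands a 16.8 kcal/mol barrier at ωB97M-V/def2-TZVP//B3LYP-D3(BJ)/def2-SVP in the gas phase, in electronic energy, above the complex of the two partners.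

How far have the forming bonds come at the top, counted by bond order? At the transition state the two forming bonds stand, on average, at 26% of their change in bond order; under 40% counts as early and over 60% as late, so it is early; the per cent of the stretch measures something else, the place on the way.

The path has a single stage.

Turn once more to C8-C5 and O9-C7, the two new bonds of the ring: at 96% of the stretch of the path in which the bonds change, the electronic energy at B3LYP-D3(BJ)/def2-SVP in the gas phase is 25.4 kcal/mol below the complex of the two partners, with C8-C5 at 1.56 Å (bond order 0.96), O9-C7 at 1.64 Å (0.83). The point at 96% of that stretch is not the path's end: its energy stands 12.8 kcal/mol above the minimum at the product end of the path. The step comes with a -38.2 kcal/mol reaction energy at B3LYP-D3(BJ)/def2-SVP in the gas phase, in electronic energy, between the minima at the two ends of the path. This step's reaction energy is better taken from ωB97M-V/def2-TZVP, which on the same geometries gives -47.3 kcal/mol.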